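`CC1=[N:5][CH:2](C)[CH2:8]CO1`

Look at the bonds that have to change. C2-H2 breaks, C2-C8 breaks, and C8-H2 forms. That is the whole list of bonds made and lost, so let us see where these atoms sit. The starting molecule is `CC1=[N:5][CH:2](C)[CH2:8]CO1`, a six-membered ring that holds one oxygen and one nitrogen. C2 is a ring carbon: it carries a methyl group and H2, and it is joined to N5 on one side and to the methylene carbon C8 on the other.

What happens to the ring? C2 and C8 are ring neighbours, so cutting the link between them opens the ring. Where does H2 go? It moves from C2 to C8, and the methylene end becomes the methyl end of an ethoxy group. What remains is the open chain `CC(OC[CH3:8])=[N+:5]=[C-:2]C`, drawn with a positive formal charge on N5 and a negative one on C2.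

Which atoms take part at the saddle point? C2, H2 and C8 form a three-membered ring there, and N5 stands outside it, attached to C2.

Now you can ask for energies. How high is the barrier, and how does the number depend on the level you name with it? One convention before anything else: unless something else is named, an energy here is an electronic energy at B3LYP-D3(BJ)/def2-SVP in the gas phase, and a barrier is counted from the minimum at the reactant end of the path. The saddle point and the minima on both sides were optimised at B3LYP-D3(BJ)/def2-SVP, and every other level is a single point on those structures.

Start with the climb itself: keeping the structures of the saddle point and of the minima on both sides as B3LYP-D3(BJ)/def2-SVP gave them, the barrier in electronic energy above the minimum at the reactant end of the path in the gas phase is 76.1 kcal/mol at B3LYP-D3(BJ)/def2-SVP, 76.1 kcal/mol at B3LYP/def2-SVP and 84.8 kcal/mol at ωB97M-V/def2-TZVP. And the cost of the whole step? At the geometry's own level the calculation finds a reaction energy in electronic energy between the minima at the two ends of the path at B3LYP-D3(BJ)/def2-SVP in the gas phase that comes to 50.1 kcal/mol.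

Take the dispersion term next: at B3LYP-D3(BJ)/def2-SVP, in electronic energy, the D3(BJ) dispersion term moves the barrier, counted from the minimum at the reactant end of the path, by 0.0 kcal/mol, which counts as about the same. For the reaction energy the same single point yields a reaction energy in electronic energy between the minima at the two ends of the path at B3LYP/def2-SVP//B3LYP-D3(BJ)/def2-SVP in the gas phase that comes to 48.2 kcal/mol.

Then comes the remaining level, where the open chain lies at a reaction energy in electronic energy between the minima at the two ends of the path at ωB97M-V/def2-TZVP//B3LYP-D3(BJ)/def2-SVP in the gas phase that comes to 55.2 kcal/mol. As for its barrier, set against B3LYP-D3(BJ)/def2-SVP, ωB97M-V/def2-TZVP//B3LYP-D3(BJ)/def2-SVP raises the barrier, counted from the minimum at the reactant end of the path, by 8.7 kcal/mol, both in electronic energy in the gas phase.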